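A: Take `c1cc[c:6]([c:1](-[c:2]2[n:5]cc3[n:3]2c(O)nnc3)[cH:7]1)[O:4]CCC`, molecule A. Begin at the propyl tail, whose end carbon is bonded to the ether oxygen O4. From O4 we step onto C6 of a benzene ring, then along the ring to its neighbour C1. The bond C1-C2 leaves that ring and enters a five-membered ring, which shares an edge with a six-membered ring carrying a hydroxyl group and a pair of adjacent ring nitrogens.

B: Now `c1c2[c:10]([c:12](-[c:14]3[o:13]c4c(cc(cc4)OC)c([c:11]3OC(=O)C)=O)[cH:8]s2)[cH:9]cc1`, molecule B. Begin at the methoxy group on a benzene ring, and cross into the fused six-membered ring that holds a ketone and the ring oxygen O13. Beyond the ketone carbon stands C11 with its acetate group, then C14. The bond C12-C14 leaves that ring and enters a five-membered ring with sulfur, itself fused to a further benzene ring.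

A: OrbMol v2 (a neural network potential) supplied the energies and geometries.

B: What kind of step are we following?

A: In each the step is a rotation around the bond between two aromatic rings, by way of the flat form.

B: Both axes join a six-membered ring to a five-membered ring, and both five-membered rings are fused. In both, the oxygen substituent sits on the six-membered side. The difference lies in the partners: molecule A leaves a benzene ring for a ring with nitrogens, while molecule B leaves a ketone ring for a ring with sulfur.

A: Take mine first. Next to the axis of molecule A, C7 bears a hydrogen, C6 bears an ether oxygen, N5 is bare and N3 belongs to a fused ring. Going through the plane brings C6 of molecule A past N5 and C7 past N3.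

B: How far does the axis travel?

A: The twist about C1-C2 of molecule A reads 1° at the saddle point, against about 55° in the form it leaves and about 60° in the form it reaches. On the edge where C6 of molecule A faces N5, the closest contact at the transition state is O4···N5 at 2.54 Å.

B: And the energy scale?

A: The zero is the starting minimum, with gas-phase electronic energy. The turn demands a climb of 15.0 kcal/mol to the saddle point for molecule A. One starting conformer of each molecule was followed.

B: Where does the turn finish?

A: The end of molecule A lies at 0.0 kcal/mol against the start, which counts as level.

B: The potential was built to copy ωB97M-V/def2-TZVPD. Now mine. Next to the axis of molecule B, C11 bears an ester oxygen, O13 is bare, C10 belongs to a fused ring and C8 bears a hydrogen. Going through the plane brings C10 of molecule B past O13 and C8 past C11.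

A: And the angle along the way?

B: At the transition state the twist of one ring against the other of molecule B comes to 4°; it is about 50° in the form it leaves and about 40° in the form it reaches. On the edge where C10 of molecule B faces O13, the closest contact at the transition state is H9···O13 at 2.22 Å.

A: What does that turn demand?

B: The path crosses a saddle point 2.3 kcal/mol above the start for molecule B. The end minus the start of molecule B is 0.3 kcal/mol, too little to call one the lower.

A: Each molecule has one computed transition state here, and others may exist.

B: Which of the pair climbs further?

A: Molecule A has the higher barrier, 12.7 kcal/mol above that of molecule B.

B: And how do we read that gap?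

A: These are different molecules, so a gap in barrier need not come from the axis alone.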